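Let us start with the bonds, and you can follow them on the labelled reaction `[H]/N=[C:5](\C)[C:9](C)(C)[C-:3]=[NH2+:8]>>[H]/N=[C:5](\C)[C:3]([NH2:8])=[C:9](C)C`. C3-C5 forms and C5-C9 breaks. What does that mean for the skeleton? In the reactant `[H]/N=[C:5](\C)[C:9](C)(C)[C-:3]=[NH2+:8]` the imine carbon C5 is attached to C9, the carbon that carries two methyl groups, and C9 in turn is attached to C3. In the product `[H]/N=[C:5](\C)[C:3]([NH2:8])=[C:9](C)C` the imine carbon C5 sits on C3. The whole imine group has moved from one carbon to its neighbour.

What else changes in the drawing? C3 is drawn with a negative charge and a double bond to N8, which is drawn with a positive charge. C3-N8 drops to a single bond, and N8 ends as a plain amino group. C3-C9 rises to a double bond. The formal charges are gone in the product.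

Which atoms are tied up at the saddle point? There C3, C5 and C9 form a three-membered ring of reacting atoms, while N8 stands outside it, and so does the C3-N8 bond.

Now the questions you need to ask. How high is the barrier for this shift? And how does the answer read when the same structures are handed to other levels? Before any energy appears, fix the convention: unless something else is named, an energy here is an electronic energy at B3LYP-D3(BJ)/def2-SVP in the gas phase, and a barrier is counted from the minimum at the reactant end of the path.

Take the geometry's own level as your starting point. The saddle point stands at a barrier of 27.3 kcal/mol in electronic energy above the minimum at the reactant end of the path at B3LYP-D3(BJ)/def2-SVP in the gas phase. And where does the path end? The calculation finds a -36.5 kcal/mol reaction energy in electronic energy between the minima at the two ends of the path at B3LYP-D3(BJ)/def2-SVP in the gas phase.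

Now the next level by name. The single points yield a barrier of 29.0 kcal/mol in electronic energy above the minimum at the reactant end of the path at M06-2X/def2-TZVP//B3LYP-D3(BJ)/def2-SVP in the gas phase. For the shift, in electronic energy in the gas phase, the change from B3LYP-D3(BJ)/def2-SVP to M06-2X/def2-TZVP//B3LYP-D3(BJ)/def2-SVP raises the barrier, counted from the minimum at the reactant end of the path, by 1.7 kcal/mol. The two ends of the path are separated by a -34.1 kcal/mol reaction energy in electronic energy between the minima at the two ends of the path at M06-2X/def2-TZVP//B3LYP-D3(BJ)/def2-SVP in the gas phase.

One level remains. For the two ends you get a -32.1 kcal/mol reaction energy in electronic energy between the minima at the two ends of the path at ωB97M-V/def2-TZVP//B3LYP-D3(BJ)/def2-SVP in the gas phase. The saddle point comes out with a barrier of 31.2 kcal/mol in electronic energy above the minimum at the reactant end of the path at ωB97M-V/def2-TZVP//B3LYP-D3(BJ)/def2-SVP in the gas phase. As for the shift against the starting level, in electronic energy in the gas phase, the change from B3LYP-D3(BJ)/def2-SVP to ωB97M-V/def2-TZVP//B3LYP-D3(BJ)/def2-SVP raises the barrier, counted from the minimum at the reactant end of the path, by 3.9 kcal/mol.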